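The drawing comes first: `c1(cc[n:6]c2c1ncc(-c1cn(nc1)C)c2)NC(=O)Nc1ccccc1.C(=C)[CH2:5][Br:2]>>c1ccc(NC(Nc2c3ncc(-c4cn(C)nc4)cc3[n+:6](cc2)[CH2:5]C=C)=O)cc1.[Br-:2]`. C5 is a methylene carbon that carries Br2 and a vinyl group. N6 is a ring nitrogen of the fused bicycle, bonded to two ring carbons and to nothing else. The urea and pyrazole arms stand on other ring carbons, so neither touches a reacting atom. Two things must change: N6-C5 forms and C5-Br2 breaks. What happens here is an SN2 attack on an alkyl halide by the ring nitrogen of a pyridine-type ring.

What could the structures alone suggest about the height of the barrier and the shape of the saddle point? The forecaster reasoned that two neutral molecules going to an ion pair would keep the barrier up. The forecaster argued that the urea nitrogen para to N6 would make N6 more nucleophilic. It expected help from the vinyl group at C5, from the large conjugated framework and from bromide as a good leaving group. It thought the second ring nitrogen would work slightly against these effects. The forecaster judged that allylic activation and the stronger nucleophile would make the transition state a little earlier than for a poorer partner. It expected the transition state to stay fairly late all the same.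

What must be known next is where the two bonds stand. What are they to be measured against? The reference values are C5-Br2 at 1.97 Å at the reactant end and N6-C5 at 1.49 Å at the product end of the path. And at the saddle point? The optimised structure shows lengths of 2.00 Å for N6-C5 and 2.58 Å for C5-Br2 in the transition structure. On the forming bond, the guess of 2.02 Å for N6-C5 turned out 0.02 Å too long. The forecast of 2.45 Å for C5-Br2 was 0.13 Å too short.

Lengths are one measure and bond orders another. The charges and the Wiberg bond orders were computed with GFN2-xTB. How much bonding does each of the two bonds have? The calculation gives N6-C5 with a bond order of 0.34 in the transition structure and C5-Br2 with a bond order of 0.44.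

What remains to be asked is the height. The origin of both geometries and energies is the neural network potential OrbMol v2. The measure is gas-phase electronic energy, from the separated molecules, where nothing else is named. The step carries a 21.0 kcal/mol barrier. The blind forecast of 17.0 kcal/mol for the barrier was 4.0 kcal/mol too low. The path started from one starting conformer. The potential aims to copy ωB97M-V in def2-TZVPD.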